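The question is how high the barrier of the step `c1cc(Cl)ccc1Nc1ncnc(Nc2ccc[c:4]([Cl:9])n2)c1.[O-:3][c:6]1ccccc1>>c1c(ccc(c1)Nc1ncnc(c1)Nc1n[c:4]([O:3][c:6]2ccccc2)ccc1)Cl.[Cl-:9]` stands and how long C4-O3 and C4-Cl9 are at the saddle point.

The forecaster judged the phenoxide a delocalised and rather weak nucleophile. The step is an attack by an anion at a halogen-bearing aromatic carbon. The substrate bears Cl9 on C4, a ring carbon bonded to a ring nitrogen, and the phenoxide carries its negative charge on O3, which is bonded to C6. In the product O3 is bonded to both C4 and C6, and Cl9 has left as chloride. Of the drawn bonds, C4-O3 forms and C4-Cl9 breaks.

The forecaster reasoned that the ring nitrogen would help by taking up negative charge, but that only one such nitrogen would activate this position. It thought the amino group on the other side of that nitrogen would weaken the activation somewhat. The forecaster argued that the carbon-oxygen bond would have to be substantially formed before enough charge moved onto the ring. It expected C4-O3 in the transition structure to be stretched beyond a normal aryl ether bond. The forecaster expected C4-Cl9 to be stretched only moderately, since chloride would depart largely after the ring had accepted the charge.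

The forecaster pictured the anion bound tightly to the acidic amino hydrogens in the reactants. It reasoned that much of this binding would be lost when O3 moved to C4. The forecaster concluded that this loss would add to the intrinsic cost of disrupting the ring and would raise the barrier.

The source of both energies and geometries is OrbMol v2, which is a neural network potential.

The zero is the complex of both partners, in gas-phase electronic energy. For this step the calculation yields a barrier that comes to 14.5 kcal/mol. The blind forecast of 26.0 kcal/mol for the barrier lay 11.5 kcal/mol too high. The overall step carries a reaction energy of -34.8 kcal/mol between the path's two minima, where the products stay together as one complex. The barrier counts from one conformer and arrangement of the partners, and a lower one may exist.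

Now the two drawn bonds and the bond from O3 to C6. Bond orders (Wiberg) and charges were taken from GFN2-xTB. The transition state has C4-O3 with a bond order of 0.47 at the transition state and C4-Cl9 with a bond order of 0.87, with C6-O3 with a bond order of 1.19.

The geometry of the new bond comes next, with C4-O3 of length 1.79 Å at the transition state, beside C4-O3 measuring 1.35 Å in the path's last minimum. The blind forecast of 1.87 Å for C4-O3 in the transition state proved 0.08 Å too long. For the bond to chlorine, the optimised structures give C4-Cl9 measuring 1.75 Å in the path's first minimum and a C4-Cl9 distance of 1.81 Å at the saddle. The guess of 2.20 Å for C4-Cl9 came out 0.39 Å too long. The potential aims to copy ωB97M-V with def2-TZVPD. A correction fitted to DFT on similar steps lowered the energy of the saddle point by three tenths of a kcal/mol.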